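Question: what barrier does the step `C[CH2:7][OH:9].C[C@@H](c1ccccc1Cl)[CH:3]=[O:5]>>C[CH:7]=[O:9].C[C@@H](c1ccccc1Cl)[CH2:3][OH:5]` have at each level of theory used here, and how far does the number differ from one level to another?

H7-C3 and H9-O5 have to form; H7-C7 and O9-H9 have to break. The reactant `C[CH2:7][OH:9]` carries both hydrogens that leave, H7 on C7 and H9 on O9, and `C[C@H]([CH:3]=[O:5])c1ccccc1Cl` takes both of them up, H7 at C3 and H9 at O5. C7-O9 rises to a double bond. C3-O5 drops to a single bond. The carbon beside C3 carries a methyl group and a benzene ring with a chlorine on it, and none of its bonds changes as drawn. The products are `CC=O` and `C[C@H](CO)c1ccccc1Cl`.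

The step drawn here, read from left to right, is an uncatalysed transfer of two hydrogens from an alcohol to a carbonyl group.

The saddle point and the minima on both sides were optimised at B3LYP-D3(BJ)/def2-SVP, and every other level is a single point on those geometries. How high is the barrier at the level of the geometry, and what is the reaction energy there? Energies are given in electronic energy at B3LYP-D3(BJ)/def2-SVP in the gas phase and a barrier is counted from the separated molecules, unless something else is named. The calculation finds an 18.5 kcal/mol barrier at B3LYP-D3(BJ)/def2-SVP in the gas phase, in electronic energy, above the separated molecules. The two sides of the step are separated by a -0.9 kcal/mol reaction energy at B3LYP-D3(BJ)/def2-SVP in the gas phase, in electronic energy, between the separate, relaxed molecules of the two sides.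

What does the dispersion term contribute? The next level has that term switched off. This single point yields a 24.2 kcal/mol barrier at B3LYP/def2-SVP//B3LYP-D3(BJ)/def2-SVP in the gas phase, in electronic energy, above the separated molecules, paired with a -0.3 kcal/mol reaction energy at B3LYP/def2-SVP//B3LYP-D3(BJ)/def2-SVP in the gas phase, in electronic energy, between the separate, relaxed molecules of the two sides. At B3LYP-D3(BJ)/def2-SVP, in electronic energy, the D3(BJ) dispersion term lowers the barrier, counted from the separated molecules, by 5.7 kcal/mol.

What do other basis sets give? Two levels answer this, each with the dispersion term in place. The first single point yields a 21.9 kcal/mol barrier at B3LYP-D3(BJ)/6-31G(d)//B3LYP-D3(BJ)/def2-SVP in the gas phase, in electronic energy, above the separated molecules, paired with a -0.6 kcal/mol reaction energy at B3LYP-D3(BJ)/6-31G(d)//B3LYP-D3(BJ)/def2-SVP in the gas phase, in electronic energy, between the separate, relaxed molecules of the two sides. Going from B3LYP-D3(BJ)/def2-SVP to B3LYP-D3(BJ)/6-31G(d)//B3LYP-D3(BJ)/def2-SVP, in electronic energy in the gas phase, raises the barrier, counted from the separated molecules, by 3.4 kcal/mol. The second yields a 23.3 kcal/mol barrier at B3LYP-D3(BJ)/def2-TZVP//B3LYP-D3(BJ)/def2-SVP in the gas phase, in electronic energy, above the separated molecules, paired with a 0.2 kcal/mol reaction energy at B3LYP-D3(BJ)/def2-TZVP//B3LYP-D3(BJ)/def2-SVP in the gas phase, in electronic energy, between the separate, relaxed molecules of the two sides. Going from B3LYP-D3(BJ)/def2-SVP to B3LYP-D3(BJ)/def2-TZVP//B3LYP-D3(BJ)/def2-SVP, in electronic energy in the gas phase, raises the barrier, counted from the separated molecules, by 4.8 kcal/mol.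

What remains is a different functional on the same geometries. This single point yields a 27.3 kcal/mol barrier at ωB97M-V/def2-TZVP//B3LYP-D3(BJ)/def2-SVP in the gas phase, in electronic energy, above the separated molecules, paired with a -0.2 kcal/mol reaction energy at ωB97M-V/def2-TZVP//B3LYP-D3(BJ)/def2-SVP in the gas phase, in electronic energy, between the separate, relaxed molecules of the two sides. Going from B3LYP-D3(BJ)/def2-SVP to ωB97M-V/def2-TZVP//B3LYP-D3(BJ)/def2-SVP, in electronic energy in the gas phase, raises the barrier, counted from the separated molecules, by 8.8 kcal/mol.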